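In `C[N+:8](C)([C@@H:5](C1CCC1)[CH:6]=[CH2:1])[O-:2]>>C[N:8](C)[O:2][CH2:1]/[CH:6]=[CH:5]\C1CCC1` the bond to be made is C1-O2 and the bond to be broken is C5-N8. As drawn, from left to right, this step is a [2,3]-Meisenheimer rearrangement of an allylic amine oxide. The reactant `[CH2:1]=[CH:6][C@H:5](C1CCC1)[N+:8](C)(C)[O-:2]` is an amine oxide with a formal positive charge on N8 and a formal negative charge on O2. Two methyl groups stand on N8. The carbon that joins N8 to the rest of the molecule is C5, a stereocentre bearing a hydrogen, a cyclobutyl group and the vinyl group made up of C6 and the terminal methylene carbon C1. The three carbons C5, C6 and C1 form the allyl unit of the step, and its two ends are the reacting carbons: N8 is lost from C5, and O2 is attached at C1. Inside that unit, C1-C6 drops to a single bond and C6-C5 rises to a double bond. The product `C[N:8](C)[O:2][CH2:1]/[CH:6]=[CH:5]\C1CCC1` is an uncharged molecule in which O2 links N8 to C1, the carbon that is now a methylene group next to the alkene. C5 is an alkene carbon in the product and no stereocentre remains there. The new double bond is drawn cis, with the cyclobutyl group on C5 and C1 on C6 on the same side.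

Geometries, harmonic frequencies and energies are all computed at B3LYP-D3(BJ)/def2-SVP in the gas phase; for both reaction energies the reactant side's energy is taken off the product side's: a difference between the reactant and the product, each at its lowest located minimum; in this class one molecule becomes another; free energies are for ideal gases at 298.15 K, each species at 1 atm; the entropy term of a correction is minus that temperature times the change of entropy, so a loss of entropy gives it a plus sign. In electronic energy the reaction energy is -16.2 kcal/mol, in free energy -17.7 kcal/mol: this step's correction comes to -1.5 kcal/mol. By itself the entropy term is -1.6 kcal/mol: no molecule is gained or lost, so almost none of the free motion becomes vibration, or vibration free motion; beside the entropy term stands +0.1 kcal/mol of zero-point energy and thermal enthalpy. Over 17,607 computed steps of every class in which one molecule becomes another (up to 26 non-hydrogen atoms), the middle one of the corrections is +0.1 kcal/mol; four in five stay between -1.6 kcal/mol and +3.1 kcal/mol; a step of an unknown class can go by the rule by the count of molecules: its electronic reaction energy alone, with a margin of 3.0 kcal/mol. Among 91 counted steps of this class the median correction is -1.8 kcal/mol; -2.5 kcal/mol to -1.0 kcal/mol holds four in five; the step told here stands inside that range. With the class known, take 1.8 kcal/mol off a further step's electronic reaction energy to get the one in free energy, with a margin of 0.8 kcal/mol (how far that range reaches from its median: at least four in five of the counted steps stay within that margin); neither margin says how accurate a reaction energy is at this level: each measures the spread of the correction. On this step the rule by the count of molecules adds nothing: -16.2 kcal/mol against -17.7 kcal/mol computed, 1.5 kcal/mol apart, inside the count's margin of 3.0 kcal/mol. The class's rule yields -16.2 kcal/mol less 1.8 kcal/mol, that is -18.0 kcal/mol, and leaves 0.3 kcal/mol to the computed -17.7 kcal/mol: inside the class's margin of 0.8 kcal/mol; on this step the class's rule is the closer of the two.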